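Exam question: for the step `Clc1cc2n[c:4]([Cl:2])c(SC)nc2cc1.c1c[c:8](ccc1F)[O-:9]>>c1[c:8](ccc(c1)F)[O:9][c:4]1c(SC)nc2c(n1)cc(Cl)cc2.[Cl-:2]`, how large is the barrier, and how long are C4-O9 and C4-Cl2 at the saddle point?

The forecaster thought that the ring nitrogen beside C4 could take up the negative charge and that C4 should be strongly activated. It reasoned that the second ring nitrogen and the fused benzo ring would spread that charge further, but it was mistaken about that nitrogen, which is meta to C4 and stabilises the charge inductively, not by resonance. The forecaster judged that chloride would be a good leaving group and that any addition adduct should be very shallow or absent. The transition state should closely resemble such an adduct, with the carbon-oxygen bond largely formed and the carbon-chlorine bond only moderately stretched. The forecaster argued that a delocalised phenoxide would be a fairly soft and weak nucleophile and that the transition state should lie somewhat late in the attack. It expected the carbon-oxygen bond to be well short of a loose contact and clearly longer than in the final ether. The carbon-chlorine bond should have stretched beyond its length in the reactant. The forecaster reasoned that the anion in the gas phase would favour a low barrier. It argued that the bound partners would have collected their electrostatic stabilisation beforehand and that the charge would have to concentrate onto the ring. The phenoxide should give up some of its delocalisation, and the loss of low-frequency motions should add a small penalty to the free energy. From these points the forecaster inferred its figure for the barrier.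

The change drawn is an attack of an anionic nucleophile at a halogen-bearing aromatic carbon. In the reactants C4 bears Cl2 and O9 bears the negative charge. In the products O9 is bonded to C4 and Cl2 is chloride. C4-O9 forms and C4-Cl2 breaks in the same step.

Structures and energies are those of a neural network potential named OrbMol v2. Counting starts at the two partners' complex, with gas-phase free energy (Grimme's treatment of low modes, at 298 K and 1 atm). The step as drawn has a reaction energy that comes to -24.4 kcal/mol from one end of the path to the other, where the products stay together as one complex. The computation gives a barrier of 5.3 kcal/mol. The blind guess of 11.0 kcal/mol for the barrier lies 5.7 kcal/mol over the calculated value. A single conformer and arrangement of the partners was followed, and a lower one is not ruled out.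

GFN2-xTB provided the Wiberg bond orders and the charges. Turning to the geometries, the optimised structures have C4-O9 measuring 1.35 Å at the product end and C4-O9 at 1.84 Å at the saddle point. The guess of 1.87 Å for C4-O9 is 0.03 Å longer than the calculated value. Beside that length stand a C4-O9 bond order of 0.43 and a C8-O9 bond order of 1.20. C4-Cl2 has a C4-Cl2 bond order of 0.91. Its geometry shows C4-Cl2 measuring 1.74 Å at the path's start and C4-Cl2 at 1.78 Å at the transition state. The forecast of 2.00 Å for C4-Cl2 is 0.22 Å longer than the calculated value. The potential was built to copy ωB97M-V/def2-TZVPD. One shift fitted to DFT on steps of this kind lowered the energy of the saddle point by three tenths of a kcal/mol.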